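Bonds first, for this step: `[Rh+2:2]<-1<-2<-3<-4(<-[n:1]5c(cc(n6nc(-c7occc7)cc65)C(F)(F)F)-c5[cH:5]cncc5)([O:6]C(C)=[O:3])<-[cH]5[cH-]4[cH]3[cH]2[cH]15>>[Rh+2:2]<-1<-2<-3<-4<-5(<-[O:6]=C(C)[OH:3])([c:5]6cnccc6-c6[n:1]1c1cc(-c7ccco7)nn1c(C(F)(F)F)c6)<-[cH]1[cH]2[cH-]3[cH]5[cH]41`

By the drawing, Rh2-C5 and H5-O3 form, and C5-H5 breaks. The neural network potential OrbMol v2 produced coordinates and energies. An arrow marks a ligand atom that lends electrons to the metal, and neighbouring carbons with arrows are held side-on as one unit. Reading the metal off that: the ligands of Rh2 at the start include cyclopentadienyl and acetate, and N1 of the fused ring system holds on as well. The acetate sits on the metal through O6, with O3 free, while C5 and its H5 belong to the pyridine ring joined to the fused system, which also carries a trifluoromethyl group and a furan. The drawing omits it, but at the start C5 is in contact with Rh2. The step is a metalation of an aromatic carbon by rhodium, with the proton passed to a bound carboxylate. The complex is a singly charged cation, computed without a counterion. Opening the carboxylate chelate comes before this step and is not in the barrier.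

Now the blind forecast, worth keeping in my notes: the forecaster saw the structures, the kind of step and a remark on the starting form, and no number. It reasoned that with the acetate already open and the ring already lying against the metal, the costly moves had been paid, leaving only a proton shift across a ring, which pointed to a modest barrier. The bare cyclopentadienyl ring, it thought, donated less than a permethylated one and left the cationic metal more electrophilic, which ought to strengthen the contact between Rh2 and C5. It also judged H5 fairly acidic, as the pyridine ring is electron-poor and the fused heterocycle with its trifluoromethyl group pulled density further away, though it mistakenly held that acetate, a moderate base, gained less from a poor ring than from a rich one, which is true of the electrophilic metal rather than the base. For the end it pictured a metallacycle with acetic acid held through its carbonyl oxygen, where a strong metal-carbon bond and relieved strain made the step mildly downhill. It placed the saddle point fairly late in metal-carbon contact, with C5-H5 clearly stretched and the proton still nearer carbon than oxygen or roughly shared.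

On to the calculation, geometry first. At the saddle point Rh2-C5 stands at 2.21 Å; it is 2.52 Å before the step and 2.03 Å after the step. C5-H5 is 1.09 Å before the step and 1.27 Å in the transition structure, and at the saddle point H5-O3 is 1.40 Å, after the step 0.98 Å. At the transition state Rh2-O6 comes to 2.05 Å; it is 2.01 Å before the step and 2.14 Å after the step. The angle C5-H5-O3 measures 166° at the saddle, and the angle O6-Rh2-C5 measures 101° at the saddle point. The angle N1-Rh2-C5 moves from 76° in the transition state to 78° after the step. On Rh2-C5 at the saddle point the forecaster gave 2.18 Å, which is 0.03 Å too short, and on C5-H5 at the saddle point the forecaster named 1.33 Å, which is 0.06 Å too long.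

Energies next. OrbMol v2 was fitted to ωB97M-V/def2-TZVPD; a small network taught at this level on similar steps corrected its electronic energies. Zero-point energy is not part of the electronic energies, and a hydrogen moves in this step. Barriers start from the starting minimum, as gas-phase electronic energy. The calculation returns an activation barrier of 4.1 kcal/mol. The path was followed from one starting conformer. On the barrier the forecaster offered 11.0 kcal/mol, which is 6.9 kcal/mol too high. The end lies 17.0 kcal/mol below the start. The guess of -3.0 kcal/mol for the end minus the start proved 14.0 kcal/mol too high.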